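`C[CH:4]=[CH2:2].O=[C:3]=[NH:1]`

Six atoms make up the ring in which the bonds change at the saddle point: N1, C3, H4, C4, C2 and H2. They come from two molecules, the alkene `C[CH:4]=[CH2:2]` and the cumulated partner `O=[C:3]=[NH:1]`. In the alkene, C4 carries the methyl group and H4, and C2 carries H2 besides a further hydrogen that stays where it is. In the other molecule, C3 stands between the oxygen atom and N1, and N1 already holds one hydrogen.

The products `C[C:4]#[CH:2]` and `O=[CH:3][NH2:1]` tell what must happen around this ring. C4-H4 breaks and C3-H4 forms, which places H4 on the carbonyl carbon. C2-H2 breaks and N1-H2 forms, which gives N1 its second hydrogen. Two bonds to hydrogen are thus given up by the alkene and two are taken on by its partner. Between the two carbons that give up a hydrogen, the double bond of the drawn reactant becomes the triple bond of the drawn product. N1-C3 drops to a single bond. The carbon-oxygen double bond and the methyl group are drawn alike on both sides.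

The whole step is a transfer of two hydrogen atoms from one molecule to the other, and all stationary points of it were optimised at B3LYP-D3(BJ)/def2-SVP. How high is the saddle point, and how does the answer depend on the level at which the energy is evaluated on these structures? What part of it belongs to the dispersion term? For the convention, the level is B3LYP-D3(BJ)/def2-SVP in the gas phase and the energies are given in electronic energy, unless something else is named; a barrier is counted from the separated molecules.

The dispersion term comes as a contribution of its own: at B3LYP-D3(BJ)/def2-SVP, in electronic energy, the D3(BJ) dispersion term lowers the barrier, counted from the separated molecules, by 3.4 kcal/mol. Next are the two levels with the triple-zeta basis set, each applied as a single point to the optimised structures. For one of them, going from B3LYP-D3(BJ)/def2-SVP to M06-2X/def2-TZVP//B3LYP-D3(BJ)/def2-SVP, in electronic energy in the gas phase, raises the barrier, counted from the separated molecules, by 8.4 kcal/mol. For the other, going from B3LYP-D3(BJ)/def2-SVP to ωB97M-V/def2-TZVP//B3LYP-D3(BJ)/def2-SVP, in electronic energy in the gas phase, raises the barrier, counted from the separated molecules, by 9.2 kcal/mol.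

With the shifts stated, the barriers themselves can be set side by side for this one saddle point: keeping the structures of the saddle point and of the minima on both sides as B3LYP-D3(BJ)/def2-SVP gave them, the barrier in electronic energy above the separated molecules in the gas phase is 65.5 kcal/mol at B3LYP-D3(BJ)/def2-SVP, 68.9 kcal/mol at B3LYP/def2-SVP, 73.9 kcal/mol at M06-2X/def2-TZVP and 74.8 kcal/mol at ωB97M-V/def2-TZVP.

What does the transfer cost between the two sides once both products have relaxed? At the level of the geometries the calculation finds a reaction energy of 25.5 kcal/mol in electronic energy between the separate, relaxed molecules of the two sides at B3LYP-D3(BJ)/def2-SVP in the gas phase. Leaving out the dispersion term yields a reaction energy of 25.1 kcal/mol in electronic energy between the separate, relaxed molecules of the two sides at B3LYP/def2-SVP//B3LYP-D3(BJ)/def2-SVP in the gas phase. The remaining two single-point levels give a reaction energy of 22.4 kcal/mol in electronic energy between the separate, relaxed molecules of the two sides at M06-2X/def2-TZVP//B3LYP-D3(BJ)/def2-SVP in the gas phase and a reaction energy of 23.4 kcal/mol in electronic energy between the separate, relaxed molecules of the two sides at ωB97M-V/def2-TZVP//B3LYP-D3(BJ)/def2-SVP in the gas phase.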